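At the reactant end of the path stands the sulfoxide `C=CC[S@@](=O)c1ccco1`, and the step as drawn is `c1coc([S@@:2]([CH2:7][CH:6]=[CH2:4])=[O:9])c1>>c1coc([S:2][O:9][CH2:4][CH:6]=[CH2:7])c1`. S2 carries three groups there: O9, a furan ring joined through the carbon next to the ring oxygen, and a three-carbon chain joined through C7. That chain runs from the methylene C7 over C6 to the terminal carbon C4, with the double bond between C6 and C4. S2 is drawn with a defined configuration on the left and with none on the right. The step drawn here, read from left to right, is a [2,3]-sigmatropic rearrangement of an allylic sulfoxide or selenoxide (the Mislow-Evans type).

Reading the two sides against each other, C7-S2 breaks and C4-O9 forms. C6-C7 rises to a double bond, C4-C6 drops to a single bond, and S2-O9 drops to a single bond. The furan ring is drawn alike on both sides. S2 keeps the furan ring and O9, so the chain ends up on O9, attached by C4, the atom that stood at its free end on the left. At the transition state the reacting atoms form a ring of five atoms: S2, C7, C6, C4 and O9.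

The setting, unless another is named: electronic energy, B3LYP-D3(BJ)/def2-SVP, the gas phase, with a barrier measured from the minimum at the reactant end of the path. By bond order is meant the Wiberg bond order in the IAO basis. The atoms to watch along the path are C4 and O9, with C7 and S2 beside them. In the calculation, the point at 3% of the stretch of the path in which the bonds change has an electronic energy at B3LYP-D3(BJ)/def2-SVP in the gas phase of 2.9 kcal/mol above the minimum at the reactant end of the path, with 2.64 Å for C4-O9 (bond order 0.06), 1.99 Å for C7-S2 (0.71).

Where does the transition state lie? The transition state is reached at 48% of the stretch of the path in which the bonds change. How far have the bond changes come there? Judged by how far the bond changes have come at the transition state, 46% on average (under 40% early, over 60% late), the transition state is central; the per cent of the stretch says where it lies on the way, which is another measure. How high does the path reach at that point? The climb comes out as a 10.9 kcal/mol barrier at B3LYP-D3(BJ)/def2-SVP in the gas phase, in electronic energy, above the minimum at the reactant end of the path. Beside it stands a 23.4 kcal/mol barrier at ωB97M-V/def2-TZVP//B3LYP-D3(BJ)/def2-SVP in the gas phase, in electronic energy, above the minimum at the reactant end of the path.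

Which of the two bonds C4-O9 and C7-S2 has come further at the transition state? At the transition state, C7-S2 is further along than C4-O9. Do they change together or one after the other? Along the path C4-O9 lags behind C7-S2. C7-S2 reaches half of its change at 40% of the stretch of the path in which the bonds change, and C4-O9 reaches half of its change at 60% of that stretch.

The same two bonds are the ones to look at on the other side of the transition state, C4-O9 and C7-S2. There, the point at 76% of the stretch of the path in which the bonds change has an electronic energy at B3LYP-D3(BJ)/def2-SVP in the gas phase of 4.5 kcal/mol above the minimum at the reactant end of the path, with 1.70 Å for C4-O9 (bond order 0.71), 2.71 Å for C7-S2 (0.11). From the point at 76% of that stretch the energy has 18.4 kcal/mol yet to fall to the minimum at the product end of the path. The step has a reaction energy of -13.9 kcal/mol at B3LYP-D3(BJ)/def2-SVP in the gas phase, in electronic energy, between the minima at the two ends of the path. A basis as small as def2-SVP describes oxidised sulfur poorly. This step's reaction energy is better taken from ωB97M-V/def2-TZVP, which on the same geometries gives -3.8 kcal/mol.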